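On seeing `C[C:5](=O)[CH2:8]CC(O)[CH:2]=[O:6]` beside `C[C:5](=O)[O:6][CH:2]1C(O)C[CH2:8]1`, the forecaster pictured an acetyl group handed from a carbon to an oxygen while a ring closes. The drawn structures say what has to happen. C5, the acetyl carbon, is bonded to the methylene carbon C8 in the reactant and to the aldehyde oxygen O6 in the product. The bond C8-C5 breaks, the bond C5-O6 forms, and the bond C8-C2 forms. The carbon ring of the product has four members and carries the hydroxyl group next to C2.

What has to be known about such a step? How high the climb is, how long the two new bonds are at the top, and where along the path the top lies. The forecaster reasoned that four atoms in a closed array, with no catalyst and no intermediate on the way, would make the shift costly. It reasoned that the orbitals could not line up for all the bond changes at once, and that the migrating acyl group would have to be carried between a carbon and an oxygen. The forecaster thought that closing a small carbon ring would add to the cost. The forecaster judged that a strong new ester bond and an acyl group steadied by its own carbonyl oxygen should give part of the cost back. On the geometry, the forecaster assumed that the acyl carbon would be drawn to the lone pairs of the oxygen, and that the new carbon-carbon bond would form as the old one stretched. Both new distances were expected to lie partway between their reactant and product values, and the saddle point was expected to sit near the middle of the path.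

Does the step pass through any resting point? In the calculation, the path runs in one stage, and the reacting atoms C5, C8, C2 and O6 form a ring of four atoms at the transition state.

How long is the new carbon-carbon bond there? The optimised saddle point has a C8-C2 distance of 2.03 Å at the transition state, against a C8-C2 distance of 1.54 Å at the product end of the path. On that length, the blind forecast of 2.15 Å for C8-C2 at the transition state was 0.12 Å too long, which counts as a hit.

And the new bond to oxygen? The same structure shows a C5-O6 distance of 1.79 Å, and the finished ester bond comes to a C5-O6 distance of 1.35 Å at the product end of the path. The blind forecast of 1.95 Å for C5-O6 at the transition state was 0.16 Å too long.

What of the bond that is given up? It starts from a C8-C5 distance of 1.52 Å at the reactant end of the path and stands at a C8-C5 distance of 2.12 Å at the transition state.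

Lengths alone do not tell how much bonding is left, and a second measure is needed. For what comes next, the charges are IAO charges and the bond orders are of Wiberg's kind, in the IAO basis, at B3LYP-D3(BJ)/def2-SVP. By this measure C8-C2 has made 42% of its change in bond order at the transition state, and C5-O6 has made 38% of its change in bond order. For the breaking bond, C8-C5 has made 65% of its change in bond order. Over the set, on average the three forming and breaking bonds stand at 49% of their change in bond order. Concerning the place of the saddle point on the path, the blind forecast that the transition state would be central holds: the saddle point is central.

Do the charges shift along the way? C5 carries a charge of 0.39 e on C5 at the reactant end of the path and a charge of 0.48 e on C5 at the transition state. O6 goes from a charge of -0.38 e on O6 at the reactant end of the path to a charge of -0.47 e on O6 at the transition state.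

The last question is the height, and it needs a convention: barriers are counted from the minimum at the reactant end of the path; unless something else is named they are given in electronic energy, in the gas phase, at ωB97M-V/def2-TZVP//B3LYP-D3(BJ)/def2-SVP. Where does the path end? The computed step has a reaction energy of -4.6 kcal/mol in electronic energy between the minima at the two ends of the path at ωB97M-V/def2-TZVP//B3LYP-D3(BJ)/def2-SVP in the gas phase. Between the two ends stands a barrier of 74.9 kcal/mol in electronic energy above the minimum at the reactant end of the path at ωB97M-V/def2-TZVP//B3LYP-D3(BJ)/def2-SVP in the gas phase. For the height of the climb, the blind forecast of 62.0 kcal/mol for the barrier in electronic energy above the minimum at the reactant end of the path at ωB97M-V/def2-TZVP//B3LYP-D3(BJ)/def2-SVP in the gas phase was 12.9 kcal/mol too low.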